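A bromine atom and a cyano group stand next to the reacting atoms in `N#C[C:3]1=[C:4](Br)[C@@H:2]2O[C@H:6]1[CH:1]=[CH:5]2>>N#C[c:3]1[c:4](Br)[cH:2]o[cH:6]1.[CH:5]#[CH:1]`. As drawn, from left to right, this step is a retro-Diels-Alder loss of an alkyne from a 7-oxanorbornadiene to a furan. The reactant, `N#C[C:3]1=[C:4](Br)[C@H:2]2[CH:5]=[CH:1][C@@H:6]1O2`, has two bridgehead carbons, C2 and C6, each carrying one hydrogen and joined to each other through the ring oxygen. Two carbon bridges link them as well: C5 and C1 on one side, C4 and C3 on the other. C1 and C5 are joined by a double bond and carry one hydrogen each. C3 and C4 are also joined by a double bond; C3 bears the cyano group and is bonded to C6, while C4 bears the bromine and is bonded to C2. Two molecules stand on the product side. One is the furan `N#C[c:3]1[cH:6]o[cH:2][c:4]1Br`, a five-membered ring of the oxygen, C2, C4, C3 and C6, with a hydrogen on each of C2 and C6. The other is ethyne, `[CH:5]#[CH:1]`, made of C5 and C1. Two bonds break, C2-C5 and C6-C1, and no new bond joins atoms that were apart. As drawn, C2-C4 and C3-C6 each rise to a double bond, C4-C3 drops to a single bond, and C1-C5 rises to a triple bond. Each reaction energy is taken between the separate, relaxed molecules of the two sides; both levels are run on one set of geometries, from B3LYP-D3(BJ)/def2-SVP; the energies are electronic, in the gas phase. At M06-2X/def2-TZVP this step's reaction energy is 15.8 kcal/mol; at ωB97M-V/def2-TZVP it is 19.4 kcal/mol, a shift of +3.6 kcal/mol. For this class (242 counted steps), shifts run from +3.7 kcal/mol to +5.5 kcal/mol in eight cases of ten, with a median of +4.5 kcal/mol; among those counted, this step lies under that span. On a further step of the class, add 4.5 kcal/mol to its reaction energy at M06-2X/def2-TZVP to estimate the one at ωB97M-V/def2-TZVP, allowing 1.0 kcal/mol (how far that span reaches from its median); that margin is on the change of level alone. Applied to this step, the rule turns 15.8 kcal/mol into 20.3 kcal/mol (plus 4.5 kcal/mol); at ωB97M-V/def2-TZVP the calculation gives 19.4 kcal/mol, 0.9 kcal/mol away, inside the margin; since the margin is the span's longer side, a step beyond the end nearer the median can still lie inside it.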